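The forecaster thought of the acetate group before anything else. The step in question is this one: `[C@@H:7]1([O:8][C:4](C)=[O:5])[C@H:9](COC1=O)Oc1ccc(c(O)c1)C(=O)/C(O)=C/c1ccc(c(c1)O)O>>[C:4](C)([OH:5])=[O:8].C(=O)(c1c(cc(O[C:9]2COC([CH:7]=2)=O)cc1)O)/C(O)=C/c1cc(O)c(cc1)O`. This is a loss of acetic acid from an acetate.

Reading the drawing, the acetate sits on C7 through O8, and C7 belongs to a five-membered lactone ring, where it is bonded to the ring carbonyl carbon and to C9. C9 carries H9 and the aryloxy group. From reactant to products, O5-H9 forms, and O8-C7 and C9-H9 break. In the products, C7-C9 is a double bond in the ring, C4-O5 has dropped to a single bond, and C4-O8 is the double bond of acetic acid.

The forecaster assumed that the break of O8-C7 would be the heterolytic part of the step. It pictured partial positive charge on C7 and negative charge on the acetate at the transition state. It expected O8-C7 to be well stretched. It expected the proton to lie between O5 and C9, slightly nearer the oxygen. The lactone carbonyl next to C7 should dislike that positive charge and should slow the ionization. The forecaster reasoned that this would push the barrier up compared with a simple alkyl acetate. It also reasoned that the transition state should then rely somewhat more on proton removal, so that the leaving bond should stretch a little less. The aryloxy oxygen on C9 should help, since it should conjugate with the developing double bond. The forecaster thought that H9 would be modestly activated by that same oxygen. It judged that these effects would partly cancel. The forecaster concluded that the barrier should sit at the top of the range for a simple acetate, given the penalty from the carbonyl.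

Now for the calculation. Energies and structures rest on a neural network potential named OrbMol v2. The potential was trained to match ωB97M-V/def2-TZVPD. A small network taught on related steps at the potential's target DFT level corrected the electronic energies. Barriers start from the path's first minimum, as gas-phase electronic energy.

The height of the step comes first. This elimination carries an activation barrier of 58.1 kcal/mol. The blind guess of 50.0 kcal/mol for the barrier lies 8.1 kcal/mol under the calculated value. Comparing the two sides of the step, the calculation yields an energy of reaction of -6.5 kcal/mol, from one end of the path to the other, the products staying together as one complex. A single starting conformer stands behind the barrier.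

Next, the look of the saddle point. The Wiberg bond orders were computed with GFN2-xTB. For the three bonds that are drawn as forming or breaking, the transition state has a bond order of 0.46 for O5-H9 at the saddle, a bond order of 0.39 for O8-C7 and a bond order of 0.36 for C9-H9. Around the acetate carbon the same structure has a bond order of 1.40 for C4-O5 and a bond order of 1.46 for C4-O8, and in the ring it has a bond order of 1.32 for C7-C9.

The lengths give the same structure in ångströms. The hydrogen begins on carbon, and the reactant has C9-H9 of length 1.09 Å in the path's first minimum. The saddle point shows C9-H9 of length 1.41 Å. On the oxygen side, the acetic acid of the products has O5-H9 of length 0.97 Å at the path's product end. The saddle point shows O5-H9 at 1.22 Å. The forecast of 1.25 Å for O5-H9 is 0.03 Å longer than the calculated value.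

The leaving oxygen remains. The reactant has an O8-C7 length of 1.43 Å at the reactant end, and the optimised saddle point has O8-C7 of length 1.88 Å in the transition state. The guess of 2.10 Å for O8-C7 is 0.22 Å longer than the calculated value. Zero-point energy is not part of the electronic energies, while a hydrogen moves in this step. A hydrogen bond that is not drawn joins a hydroxyl hydrogen to O8 at the end.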